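In `CC(=O)c1ccc([C:7](=[CH2:6])[N-:5][N+:8]#[C:4]C)cc1>>CC(=O)c1ccc([C:7]2=[N:5][N:8]=[C:4](C)[CH2:6]2)cc1`, C7 carries a benzene ring with an acetyl group at its para position, next to C7 stands the methylene end C6, joined to it by a double bond, and at the other end of the chain C4 carries a methyl group. The step drawn here, read from left to right, is a 1,5-electrocyclisation of an N-vinyl nitrile imine.

The reactant `[CH2:6]=[C:7]([N-:5][N+:8]#[C:4]C)c1ccc(C(C)=O)cc1` holds an open chain of five atoms, C6, C7, N5, N8 and C4, in that order. C7 is bonded to N5, which bears the formal negative charge. N5 is bonded to N8, which bears the formal positive charge, and N8 is joined to C4 by a triple bond. As drawn, C4 has two neighbours, N8 and the methyl carbon, while C6 has two hydrogens and C7 as its one neighbouring heavy atom. C6 and C4, the two ends of the chain, belong to the same molecule: the step has one reactant and one product, made of the same atoms. A new bond forms between C4 and C6. C7-C6 drops to a single bond, N5-C7 rises to a double bond, and C4-N8 drops from a triple to a double bond. N5-N8 is drawn as a single bond on both sides. The product `CC(=O)c1ccc([C:7]2=[N:5][N:8]=[C:4](C)[CH2:6]2)cc1` holds a new five-membered ring of three carbons and two nitrogens, and both formal charges are gone. In this ring C6 is a methylene group between C4 and C7, C7 bears the aryl group and C4 bears the methyl group. No hydrogen changes place, and the acetyl group and the benzene ring are drawn alike on both sides.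

B3LYP-D3(BJ)/def2-SVP, gas phase, for energies, geometries and harmonic frequencies alike; in this class one molecule passes through the saddle point, and both barriers count from the reactant at its lowest located minimum. Vibrations keep half a quantum each even at absolute zero: the zero-point energy; its change on the way to the saddle point goes into the barrier. A correction of -0.7 kcal/mol leads from 17.5 kcal/mol in electronic energy to 16.8 kcal/mol with zero-point energy. Four in five of 99 counted reactions of the class show a correction from -0.8 kcal/mol to -0.5 kcal/mol, median -0.7 kcal/mol. Among these reactions a correction of -0.7 kcal/mol brought the electronic barrier to the one with zero-point energy, within a margin of 0.2 kcal/mol, in at least four cases in five. Here: 17.5 kcal/mol less 0.7 kcal/mol leaves 16.8 kcal/mol, against 16.8 kcal/mol computed: 0.0 kcal/mol apart, inside the margin.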